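`O=c1o[cH:9][cH:1][cH:2][c:7]1C(F)(F)F.[CH:5]#[CH:3]>>O=C1O[C@H:9]2[CH:1]=[CH:2][C@:7]1(C(F)(F)F)[CH:5]=[CH:3]2`

`O=c1o[cH:9][cH:1][cH:2][c:7]1C(F)(F)F.Br[C:3]#[CH:5]>>O=C1O[C@@H:9]2[CH:1]=[CH:2][C@@:7]1(C(F)(F)F)[CH:5]=[C:3]2Br`

Taken from left to right as drawn, each of the two reactions is a Diels-Alder reaction of a 2-pyrone with an alkyne.

In both the hydrogen member and the bromo member, the left-hand side holds the same pyrone, with its trifluoromethyl group on C7, and an alkyne whose two carbons are C5 and C3; the right-hand side holds one molecule. Two bonds are new on the right-hand side: C7-C5 forms and C9-C3 forms, and these join the alkyne to the pyrone ring. Within the ring, C1-C9 drops to a single bond, C7-C2 drops to a single bond and C2-C1 rises to a double bond. C5-C3, a triple bond on the left-hand side, is a double bond on the right-hand side. The product is a bridged bicycle: C7 and C9 are its bridgeheads, and three two-atom bridges link them, namely C2 and C1, C5 and C3, and the carbonyl carbon with the ring oxygen. The one group changed from member to member stands on C3: hydrogen in the hydrogen member, bromine in the bromo member. C3 is one of the atoms whose bonds change, and the group sits directly on it on each side, on the alkyne carbon at the left and, at the right, on the alkene carbon bonded to C9 and C5.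

A difference of 1.0 kcal/mol or less is too close to call; above that, the lower reaction energy is the more negative or less positive one; either member's reaction energy is a difference between the separate, relaxed molecules of the two sides: right-hand side less left-hand side; the structures of reactants and products were optimised once, at B3LYP-D3(BJ)/def2-SVP, and both levels use them; neither the kind of energy nor the medium changes: each number is an electronic reaction energy in the gas phase. For the reaction energy at B3LYP/def2-SVP the calculation returns -31.8 kcal/mol for the hydrogen member and -34.0 kcal/mol for the bromo member, so that the bromo member lies 2.2 kcal/mol lower. The hydrogen member has a reaction energy of -38.8 kcal/mol at B3LYP-D3(BJ)/def2-SVP, the bromo member one of -42.7 kcal/mol, so that the bromo member lies 3.9 kcal/mol lower. Run the bromo member's reaction forwards and the hydrogen member's backwards, on paper: the energy of that exchange is the bromo member's reaction energy less the hydrogen member's. The shifts from B3LYP/def2-SVP to B3LYP-D3(BJ)/def2-SVP are -7.0 kcal/mol (the hydrogen member) and -8.7 kcal/mol (the bromo member); with its sign, the difference is -2.2 kcal/mol before and -3.9 kcal/mol after the change, 1.7 kcal/mol apart. For this class the count runs over 550 pairs, which draw on 320 reactions: signs aside, the median is 8.9 kcal/mol for a reaction energy's shift and 1.2 kcal/mol for a difference's change, and 2.3 kcal/mol bounds the change in eight pairs out of ten; a lower member can be named at B3LYP/def2-SVP in 433 pairs: at B3LYP-D3(BJ)/def2-SVP the same member is lower in 377, the other in 4, and the call is too close in 52; this pair is one of the pairs counted for the class. Looking ahead to the next pair of this class, the difference at B3LYP/def2-SVP serves as the estimate at B3LYP-D3(BJ)/def2-SVP, to within 2.3 kcal/mol eight times out of ten; of the 433 ranked pairs the ranking survives in 377; for a single reaction energy the median shift is 8.9 kcal/mol: at least twice a difference's 1.2 kcal/mol; the accuracy of either level is not what these counts test. Carried over unchanged, this pair's difference would be off by 1.7 kcal/mol, within the 2.3 kcal/mol allowed; and the bromo member keeps the lower reaction energy from B3LYP/def2-SVP to B3LYP-D3(BJ)/def2-SVP.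

How often such an estimate holds was counted on some computed cases of the class; for further cases it may hold less often.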